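`C[C:1](=[CH2:3])[CH-:7][N+:5]#[C:6]c1ccccc1Cl>>C[C:1]1=[CH:7][N:5]=[C:6](c2ccccc2Cl)[CH2:3]1`

`COC(=O)c1ccc([C:6]#[N+:5][CH-:7][C:1](C)=[CH2:3])cc1>>COC(=O)c1ccc([C:6]2=[N:5][CH:7]=[C:1](C)[CH2:3]2)cc1`

One class holds both reactions shown: taken from left to right as drawn, either one is a 1,5-electrocyclisation of a C-vinyl nitrile ylide.

The single change between the two structures is the aryl group on C6: a ring with a chlorine in the 2-chlorophenyl member, a ring with a methyl ester in the 4-(methoxycarbonyl)phenyl member. The labels serve for both members, and the bond changes are told once. On the left-hand side of each stands an open chain. C3 is a methylene end, double-bonded to C1, and C1 carries a methyl group and is joined to C7. C7 bears one hydrogen and a formal negative charge and is joined to N5, which bears a formal positive charge. N5 is triple-bonded to C6. On the right-hand side stands a neutral five-membered ring of four carbons and one nitrogen. The right-hand side has one bond that the left-hand side lacks, the new bond C6-C3, and this bond closes the ring. No bond is lost outright. C1-C3 drops to a single bond, C7-C1 rises to a double bond, and C6-N5, triple on the left-hand side, is double on the right-hand side. Both formal charges are gone. The changed group stands on C6 on both sides, so it sits directly on an atom whose bonds change. Within that group, the chlorine of the 2-chlorophenyl member stands on the ring carbon next to the one bound to C6, and the ester group of the 4-(methoxycarbonyl)phenyl member stands on the ring carbon opposite it, further off.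

The same structures, optimised at B3LYP-D3(BJ)/def2-SVP, are used for both kinds of energy, and the harmonic frequencies come from that level; a reaction energy is, for both members, the difference between the reactant and the product, each at its lowest located minimum, left-hand side subtracted from right-hand side; lower means further towards the negative; at 1.0 kcal/mol or less apart, two reaction energies are too close to call; the reaction energies compared come from the single level B3LYP-D3(BJ)/def2-SVP, for the gas phase; the conditions behind a free energy are an ideal gas at 1 atm for each molecule, and 298.15 K. For the reaction energy in electronic energy the calculation returns -42.1 kcal/mol for the 2-chlorophenyl member and -43.3 kcal/mol for the 4-(methoxycarbonyl)phenyl member; the 4-(methoxycarbonyl)phenyl member's reaction energy is the lower of the two, by 1.2 kcal/mol. In free energy the reaction energy of the 2-chlorophenyl member is -38.4 kcal/mol and that of the 4-(methoxycarbonyl)phenyl member -39.4 kcal/mol: a difference of 1.0 kcal/mol, too close to call. The difference, the 4-(methoxycarbonyl)phenyl member's reaction energy less the 2-chlorophenyl member's, is what a formal exchange would cost or give: the 4-(methoxycarbonyl)phenyl member's reaction forwards together with the 2-chlorophenyl member's backwards. Between electronic energy and free energy the shifts in reaction energy are +3.7 kcal/mol for the 2-chlorophenyl member, +3.9 kcal/mol for the 4-(methoxycarbonyl)phenyl member; the difference between the two changes by 0.2 kcal/mol, from -1.2 kcal/mol to -1.0 kcal/mol. For 112 pairs from 98 reactions of the class, one reaction energy shifts by 3.9 kcal/mol and a pair's difference by 0.6 kcal/mol (median sizes); in eight pairs out of ten the difference changes by 1.1 kcal/mol at most; ranking is possible in electronic energy for 81 pairs: in free energy the ranking comes out the same in 78, opposite in none, too close to call in 3; this pair is part of that count. If the pair is a new one of this class, estimate the difference in free energy by the one in electronic energy; eight times out of ten the two lie within 1.1 kcal/mol; the ranking is kept in 78 of 81 ranked pairs; one reaction energy alone shifts by 3.9 kcal/mol in the median, at least double the 0.6 kcal/mol of a difference; the 1.1 kcal/mol reflects how the differences scatter, not how accurate the harmonic treatment is. The rule, applied to this pair, misses by 0.2 kcal/mol, within the 1.1 kcal/mol allowed; in electronic energy the lower reaction energy belongs to the 4-(methoxycarbonyl)phenyl member; in free energy the call is too close.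

How often such an estimate holds was counted on some computed cases of the class; for further cases it may hold less often.

B3LYP-D3(BJ)/def2-SVP puts the electronic reaction energies too high: on the same geometries ωB97M-V/def2-TZVP gives -50.1 kcal/mol for the 2-chlorophenyl member and -51.0 kcal/mol for the 4-(methoxycarbonyl)phenyl member.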